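Question: for the addition `CC[CH:7]=[N+:5]=[N-:9].CS[CH:8]=[CH2:6]>>CC[C@@H:7]1[N:5]=[N:9][CH2:6][C@@H:8]1SC`, what would a reader of the bare structures foresee for the barrier, the lengths of the two new bonds and the position of the transition state, and what does the calculation give?

The forecaster thought at once of a cycloaddition in which a three-atom unit meets a two-atom unit. It reasoned that both new bonds should close in a single transition state. As drawn, C7-C8 forms and N9-C6 forms, and the product holds a five-membered ring with the ethyl group and the methylthio group on neighbouring ring carbons. On the lengths, the forecaster reasoned that the methylthio group would put the largest empty-orbital lobe of the alkene on the carbon that bears it. It expected the carbon end of the three-atom unit to pair with that carbon under orbital control, so that the carbon-carbon contact should be the more advanced one. The nitrogen-carbon contact was expected to trail and to stay long. On the barrier, the forecaster judged that the sulfur substituent would bring little relief, because it thought the three-atom unit to be rich in electrons already. It also expected the meeting of two substituted carbons to add something to the climb. On the position, the forecaster argued that a strongly exothermic ring closure should have its transition state on the early side, with both forming bonds expected to remain long against their final values.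

Now the calculation. For the names, partner A is `CC[CH:7]=[N+:5]=[N-:9]`, which bears N5, C7 and N9, and partner B is `[CH2:6]=[CH:8]SC`, which bears C6 and C8. The reacting atoms form a ring of five atoms at the saddle point, and the geometry there comes before anything else. The optimised structure has C7-C8 measuring 2.27 Å at the transition state. For this carbon-carbon contact, the forecast of 2.20 Å for C7-C8 is 0.07 Å shorter than the calculated value and counts as a hit. The other contact in the same structure is N9-C6 measuring 2.23 Å. The forecast of 2.55 Å for N9-C6 is 0.32 Å longer than the calculated value. For scale, the finished ring shows C7-C8 measuring 1.54 Å at the product end of the path and N9-C6 measuring 1.49 Å.

How far have the two bonds come at the saddle point? A word on terms is needed here: by bond order is meant the Wiberg bond order in the IAO basis, by charge the IAO charge, at B3LYP-D3(BJ)/def2-SVP. On that measure the bond order of C7-C8 at the transition state, 0.35, and that of N9-C6, 0.34, are about the same. Seen along the whole course, along the path C7-C8 and N9-C6 change together, and the path has a single stage.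

How high is the climb? The convention is this: unless something else is named, an energy here is an electronic energy at ωB97M-V/def2-TZVP on geometries from B3LYP-D3(BJ)/def2-SVP in the gas phase, and a barrier is counted from the complex of the two partners. Splitting the saddle point into its two molecules, the 19.8 kcal/mol of electronic energy to distort partner A, the 8.8 kcal/mol of electronic energy to distort partner B and the electronic interaction energy of -15.7 kcal/mol between them add up to the barrier of 12.9 kcal/mol in electronic energy above the separated molecules at B3LYP-D3(BJ)/def2-SVP in the gas phase. Between the ends of the path lies a -34.7 kcal/mol reaction energy in electronic energy between the minima at the two ends of the path at ωB97M-V/def2-TZVP//B3LYP-D3(BJ)/def2-SVP in the gas phase. The computed climb itself is a barrier of 21.3 kcal/mol in electronic energy above the complex of the two partners at ωB97M-V/def2-TZVP//B3LYP-D3(BJ)/def2-SVP in the gas phase. Against that number, the blind forecast of 17.0 kcal/mol for the barrier in electronic energy above the complex of the two partners at ωB97M-V/def2-TZVP//B3LYP-D3(BJ)/def2-SVP in the gas phase lies 4.3 kcal/mol under the calculated value.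

Where on the path does the saddle point lie? In terms of progress, the two forming bonds have made 35% of their change in bond order on average at the transition state. As to its position, the blind forecast that the transition state would be early holds: the saddle point is early.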